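Bonds to track, by label, in `C[Si](C)(C)O[C@H:5]1[CH2:9][CH2:1][C:6]1=O>>C[Si](C)(C)O[CH:5]=[CH2:9].O=[C:6]=[CH2:1]`: C1-C9 and C5-C6. As drawn, from left to right, this step is a [2+2] cycloreversion of a cyclobutanone to a ketene and an alkene. Note to self: both of those are ring bonds, and both break. Round the ring of the reactant, starting from the carbonyl carbon: C6 is bonded to C5, C5 to C9, C9 to C1, and C1 back to C6. C5 is the stereocentre; it bears one hydrogen and the oxygen of the trimethylsilyl ether, and that oxygen carries the silicon with its three methyl groups. C9 and C1 are neighbouring methylene carbons. C6 has only its carbonyl oxygen besides its two ring neighbours. On the ketene side, C1-C6 rises to a double bond: that makes `[CH2:1]=[C:6]=O`, with C1 as the methylene end and C6 between C1 and the oxygen. On the alkene side, C9-C5 rises to a double bond: that makes `[CH2:9]=[CH:5]O[Si](C)(C)C`, the trimethylsilyl vinyl ether, with C9 as the terminal methylene and the silyl ether oxygen on C5. Neither product, as drawn, has a stereocentre. Every barrier here is an electronic energy at B3LYP-D3(BJ)/def2-SVP; no structure was relaxed in a solvent model: each such model acts on the gas-phase geometries as they are; barriers are heights above the reactant at its lowest located minimum. In a conductor-like polarizable continuum model of acetonitrile this step's barrier is 51.1 kcal/mol; in the SMD (solvation model based on density) continuum model of acetonitrile it is 52.3 kcal/mol: the change of model shifts the barrier by +1.2 kcal/mol. In the class as counted, 53 steps, the same change of model shifts the barrier by +1.1 kcal/mol in the median, and by +0.8 kcal/mol to +1.4 kcal/mol in eight of ten; this step, itself counted, lies within that span. With a further step of the class in view, the barrier in the SMD model of acetonitrile is estimated as the one in the conductor-like model of acetonitrile plus 1.1 kcal/mol, the margin being 0.3 kcal/mol, the farthest that the span runs from its median; no error of a continuum model is in that margin, only the spread of the shift. Taking this step as the case, 51.1 kcal/mol plus 1.1 kcal/mol is 52.2 kcal/mol, while the SMD model of acetonitrile gives 52.3 kcal/mol; the gap, 0.1 kcal/mol, lies inside the margin; the barrier in the conductor-like model of acetonitrile, left as it is, lies 1.2 kcal/mol from the value computed in the SMD model of acetonitrile.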